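`CC[N-:7]/[N+:8](C)=[N:1]/C.[CH:5]#[CH:4]`

What happens to the ring closure with acetylene when the ethyl group on N7 is swapped for a trifluoroacetyl group?

Let us begin with that single swap, since it is the only difference between the two reactions. In the ethyl member, N7 is joined to a methylene carbon of the ethyl group; in the trifluoroacetyl member, N7 is joined to the carbonyl carbon of the trifluoroacetyl group. Both partners carry a methyl group on N8 and another on N1, and both meet the same acetylene. The ethyl reaction is drawn as `CC[N-:7]/[N+:8](C)=[N:1]/C.[CH:5]#[CH:4]>>CC[N:7]1[N:8](C)[N:1](C)[CH:5]=[CH:4]1`, and the partner in the other member is `C/N=[N+](\C)[N-]C(=O)C(F)(F)F`.

Now read the drawing. The chain runs N7, N8, N1, with a formal negative charge on N7 and a formal positive charge on N8. Two bonds form, N1-C5 and N7-C4, and a ring of five atoms closes, while N1-N8 drops to a single bond and C4-C5 drops from a triple to a double bond. So the swapped group stands directly on an atom that gains a bond.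

That leaves some open questions. How high is the barrier in each member? Does the swap alter N7-C4, the bond at its own atom? Does it reach N1-C5 at the other end of the chain? And where does each reaction end?

Start with the energies: the level is ωB97M-V/def2-TZVP//B3LYP-D3(BJ)/def2-SVP in the gas phase and the energies are given in electronic energy, unless something else is named; a barrier is counted from the separated molecules. For the barrier, from the trifluoroacetyl member to the ethyl member the barrier in electronic energy above the separated molecules at ωB97M-V/def2-TZVP//B3LYP-D3(BJ)/def2-SVP in the gas phase goes up by 5.9 kcal/mol, from 12.3 kcal/mol to 18.2 kcal/mol.

Next, look at each transition state, beginning with the lengths of the two forming bonds. In the trifluoroacetyl member, N7-C4 at the transition state of the trifluoroacetyl member, 2.19 Å, is longer than N1-C5, 2.09 Å. Turning to the ethyl member, N7-C4 at the transition state of the ethyl member, 2.20 Å, is longer than N1-C5, 2.10 Å.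

Distances are one measure of progress, and bond orders are another. Here, by bond order is meant the Wiberg bond order in the IAO basis, at B3LYP-D3(BJ)/def2-SVP. How far has each new bond come in each member? For the first, N1-C5 and N7-C4 are about equally far along at the transition state of the trifluoroacetyl member. For the second, N1-C5 and N7-C4 are about equally far along at the transition state of the ethyl member. Setting the two members side by side, the two members are about the same in the N1-C5 distance, the N7-C4 distance and the mean share of their change in bond order that the two forming bonds have made, all at the transition state.

How evenly do the two bonds form? The calculation finds a synchronicity of 0.94 at the transition state of the trifluoroacetyl member and a synchronicity of 0.99 at the transition state of the ethyl member. And where on the path do these saddle points stand? Here, the transition state is early in both members.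

Now follow the path to its end, the finished five-membered ring. For the two products, the reaction energy in electronic energy between the separate, relaxed molecules of the two sides at ωB97M-V/def2-TZVP//B3LYP-D3(BJ)/def2-SVP in the gas phase for the ethyl member, -55.0 kcal/mol, is higher than that for the trifluoroacetyl member, -61.0 kcal/mol.

Finally, for the barriers, the barrier in electronic energy above the separated molecules at B3LYP-D3(BJ)/def2-SVP in the gas phase for the trifluoroacetyl member, 6.5 kcal/mol, is lower than that for the ethyl member, 13.8 kcal/mol.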